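Which bonds have to be made and which broken in `Cc1ccccc1[C:1]1=[CH:2][C:7](=[O:4])[C:3](=[O:9])[O:6]1>>Cc1ccccc1[C:1]([CH:2]=[C:7]=[O:4])=[O:6].[C-:3]#[O+:9]`? Two bonds break, O6-C3 and C3-C7, and none forms. The five-membered ring of the reactant holds C1, C2, C7, C3 and O6, and C3 departs from it with O9 as carbon monoxide. What stays behind is an open chain with the aryl group still on C1: O6-C1 rises to a double bond, C2-C1 drops to a single bond, and C7-C2 rises to a double bond, while in the departing carbon monoxide C3-O9 rises to a triple bond. The step drawn here, read from left to right, is a loss of carbon monoxide from a furan-2,3-dione to an alpha-oxoketene.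

Before any energy, a sceptic has to know where the structures come from. The saddle point and the minima on both sides were optimised at B3LYP-D3(BJ)/def2-SVP in the gas phase, and every other level in this account is a single point on those structures. Three things are then open. How high does the saddle point stand above the ring? Where do the separated products lie? And how far apart are the numbers from one level to another?

Unless the sentence names something else, read every energy as electronic energy at B3LYP-D3(BJ)/def2-SVP in the gas phase and every barrier as measured from the reactant at its lowest located minimum. For the ring opening and loss of carbon monoxide, the geometry's own level yields a barrier of 28.7 kcal/mol at B3LYP-D3(BJ)/def2-SVP in the gas phase, in electronic energy, above the reactant at its lowest located minimum. The two sides of the reaction are separated by a 22.6 kcal/mol reaction energy at B3LYP-D3(BJ)/def2-SVP in the gas phase, in electronic energy, between the separate, relaxed molecules of the two sides.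

Can a barrier be quoted apart from its level? Start with the two levels that share a basis set. One of the pair yields a barrier of 27.5 kcal/mol at B3LYP/6-31G(d)//B3LYP-D3(BJ)/def2-SVP in the gas phase, in electronic energy, above the reactant at its lowest located minimum. Its figure for the two sides is a 19.5 kcal/mol reaction energy at B3LYP/6-31G(d)//B3LYP-D3(BJ)/def2-SVP in the gas phase, in electronic energy, between the separate, relaxed molecules of the two sides. What is the shift? Set against B3LYP-D3(BJ)/def2-SVP, B3LYP/6-31G(d)//B3LYP-D3(BJ)/def2-SVP lowers the barrier, counted from the reactant at its lowest located minimum, by 1.2 kcal/mol; both barriers are in electronic energy in the gas phase.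

The other of the pair yields a barrier of 27.4 kcal/mol at B3LYP-D3(BJ)/6-31G(d)//B3LYP-D3(BJ)/def2-SVP in the gas phase, in electronic energy, above the reactant at its lowest located minimum. Beside it stands a 22.8 kcal/mol reaction energy at B3LYP-D3(BJ)/6-31G(d)//B3LYP-D3(BJ)/def2-SVP in the gas phase, in electronic energy, between the separate, relaxed molecules of the two sides. Set against B3LYP-D3(BJ)/def2-SVP, B3LYP-D3(BJ)/6-31G(d)//B3LYP-D3(BJ)/def2-SVP lowers the barrier, counted from the reactant at its lowest located minimum, by 1.3 kcal/mol; both barriers are in electronic energy in the gas phase.

Now the basis set of the geometry's own level stays and the functional changes. This brings a barrier of 34.9 kcal/mol at PBE0-D3(BJ)/def2-SVP//B3LYP-D3(BJ)/def2-SVP in the gas phase, in electronic energy, above the reactant at its lowest located minimum. For the two sides there is a 30.4 kcal/mol reaction energy at PBE0-D3(BJ)/def2-SVP//B3LYP-D3(BJ)/def2-SVP in the gas phase, in electronic energy, between the separate, relaxed molecules of the two sides. Set against B3LYP-D3(BJ)/def2-SVP, PBE0-D3(BJ)/def2-SVP//B3LYP-D3(BJ)/def2-SVP raises the barrier, counted from the reactant at its lowest located minimum, by 6.2 kcal/mol; both barriers are in electronic energy in the gas phase.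

One level remains, and it differs in functional and basis set alike. It yields a barrier of 29.3 kcal/mol at ωB97X-D/6-311+G(d,p)//B3LYP-D3(BJ)/def2-SVP in the gas phase, in electronic energy, above the reactant at its lowest located minimum. With it comes a 15.9 kcal/mol reaction energy at ωB97X-D/6-311+G(d,p)//B3LYP-D3(BJ)/def2-SVP in the gas phase, in electronic energy, between the separate, relaxed molecules of the two sides. Set against B3LYP-D3(BJ)/def2-SVP, ωB97X-D/6-311+G(d,p)//B3LYP-D3(BJ)/def2-SVP moves the barrier, counted from the reactant at its lowest located minimum, by 0.6 kcal/mol: the two values count as about the same; both barriers are in electronic energy in the gas phase.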